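As drawn, `C[C:5]1=[C:9](c2ncco2)[C@@H:4]2CC[C@H:8]1[C:6]2=[O:7]>>C[C:5]1=[CH:8]CC[CH:4]=[C:9]1c1ncco1.[C-:6]#[O+:7]` places a methyl group on C5 and an oxazole ring on C9, and a double bond joins C5 to C9. The oxazole ring is attached through the ring carbon that lies between its nitrogen and its oxygen, and neither of those two heteroatoms is bonded to C9. Neither C5 nor C9 bears a hydrogen. Next to these atoms, C5 is bonded to C8 and C9 is bonded to C4. C4 and C8 each carry one hydrogen and no substituent beyond it. These two atoms are linked twice: through two methylene groups and through the ketone carbon C6, which bears O7. In the reaction, the two bonds that hold C6 in the reactant, C4-C6 and C8-C6, break, and C6 departs with O7 as carbon monoxide. C6-O7 rises to the triple bond of that small molecule. C4-C9 rises to a double bond, C5-C8 rises to a double bond, and C9-C5 drops to a single bond. The other product is a six-membered carbon ring that holds two double bonds joined by a single bond.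

A card (the numbers of one class's reactions, counted together) of this reaction's class rests on 53 reactions that we have computed ourselves; each is, as drawn, a cheletropic loss of carbon monoxide from a cyclic ketone to a diene; these reactions all start from a norborn-2-en-7-one with hydrogen or a methoxy, methoxycarbonyl, methyl, phenyl or trifluoromethyl group on a double-bond carbon of the ring; in all they have 14 to 20 non-hydrogen atoms. Among the card's reactions the group on the other double-bond carbon changes. Electronic energies throughout, at ωB97M-V/def2-TZVP//B3LYP-D3(BJ)/def2-SVP in the gas phase; barriers are measured from the minimum at the reactant end of the path. 37.9 kcal/mol is the card's median barrier, and 36.0 kcal/mol to 39.9 kcal/mol holds eight of ten of its barriers. As an estimate for a member left out, the median of the others has a mean absolute error of 1.2 kcal/mol; for 81% of the members it lies within two kcal/mol. The estimate for this reaction is 37.9 kcal/mol: the median of the members beside it. 39.6 kcal/mol is the barrier from this reaction's own calculation. Held against the range that eight in ten of the card's barriers fill, this barrier lies inside it. The estimate stands 1.7 kcal/mol too low, which is larger than the 1.2 kcal/mol that the card errs by on the mean. For the two breaking bonds the card keeps two counts: one of the shorter and one of the longer in each reaction; at the saddle point, the shorter breaking bond (C4-C6 here) measures 2.03 Å to 2.10 Å in eight of ten of the card's reactions, 2.07 Å by the card's estimate and 2.03 Å in the calculation; the longer breaking bond (C8-C6 here) measures 2.11 Å to 2.23 Å in eight of ten of the card's reactions, 2.14 Å by the card's estimate and 2.20 Å in the calculation.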